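On seeing the structures, the forecaster thought of the aryl-bearing carbon as the nucleophilic end of the diazo unit and of its terminal nitrogen as the electrophilic end. The step under discussion takes two molecules to one ring: `Clc1ccc([CH:8]=[N+:6]=[N-:4])cc1.c1coc(C[C:2]#[CH:7])n1>>Clc1ccc([C@H:8]2[N:6]=[N:4][CH:7]=[C:2]2Cc2ncco2)cc1`. As drawn, from left to right, this step is a 1,3-dipolar cycloaddition of a diazo compound to an alkyne. Partner A is `[N-:4]=[N+:6]=[CH:8]c1ccc(Cl)cc1`, which bears N4, N6 and C8, and partner B is `[CH:7]#[C:2]Cc1ncco1`, which bears C2 and C7. Read from the drawing, C8 and N4 sit at the two ends of the chain that partner A contributes, and C2 and C7 are the two carbons of the triple bond in partner B. Two bonds must form, C8-C2 and N4-C7, and they close a ring of five atoms that holds the chlorophenyl group on C8 and the oxazolylmethyl group on C2.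

The forecaster reasoned that the chlorophenyl group on C8 would stabilize the reactant and raise the barrier somewhat. The forecaster judged the alkyne unactivated, since it thought of the oxazolylmethyl group as a saturated spacer. From that pairing of a stabilized diazo partner with an unactivated alkyne, the forecaster inferred a figure for the barrier. The forecaster reasoned that the diazo carbon would carry the dominant frontier orbital, so C8-C2 should be the more advanced of the two bonds and N4-C7 should lag. The forecaster argued that a strongly exothermic step should reach its saddle point with modest bond formation, so both distances should remain long. The forecaster concluded that the transition state would be early.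

One convention covers the energies from here on: unless something else is named, barriers are counted from the complex of the two partners and given in enthalpy, in the gas phase, at ωB97M-V/def2-TZVP//B3LYP-D3(BJ)/def2-SVP. Following the two partners from their complex to the closed ring, the path runs in one stage. The saddle point on that path carries a single imaginary frequency of 467i cm-1. For the height of the climb, the barrier in enthalpy above the complex of the two partners in the gas phase, always with the saddle point and the minima on both sides as optimised at B3LYP-D3(BJ)/def2-SVP, comes to 17.4 kcal/mol at B3LYP-D3(BJ)/def2-SVP, 18.8 kcal/mol at B3LYP-D3(BJ)/def2-TZVP, 20.2 kcal/mol at M06-2X/6-311+G(d,p), 18.9 kcal/mol at M06-2X/6-31G(d) and 19.7 kcal/mol at ωB97M-V/def2-TZVP. The blind forecast of 19.0 kcal/mol for the barrier in enthalpy above the complex of the two partners at ωB97M-V/def2-TZVP//B3LYP-D3(BJ)/def2-SVP in the gas phase turned out 0.7 kcal/mol too low, which counts as a hit. For the whole step, the calculation arrives at a -46.8 kcal/mol reaction energy in enthalpy between the minima at the two ends of the path at ωB97M-V/def2-TZVP//B3LYP-D3(BJ)/def2-SVP in the gas phase.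

The medium comes next. At B3LYP-D3(BJ)/def2-SVP, in electronic energy, the SMD (solvation model based on density) continuum model of toluene in place of the gas phase raises the barrier, counted from the separated molecules, by 1.9 kcal/mol. At B3LYP-D3(BJ)/def2-SVP, in electronic energy, the SMD (solvation model based on density) continuum model of acetonitrile in place of the gas phase raises the barrier, counted from the separated molecules, by 3.9 kcal/mol.

The geometry of the saddle point is the next question. The optimised structure shows C8-C2 measuring 2.26 Å at the transition state. The forecast of 2.20 Å for C8-C2 turned out 0.06 Å too short, which counts as a hit. On the nitrogen side of the forming ring, the same structure has N4-C7 measuring 2.25 Å. The forecast of 2.45 Å for N4-C7 turned out 0.20 Å too long. The closed ring has C8-C2 measuring 1.50 Å at the product end of the path and N4-C7 measuring 1.43 Å.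

For the question of how far the bonds have moved, the charges are IAO charges and the bond orders are of Wiberg's kind, in the IAO basis, at B3LYP-D3(BJ)/def2-SVP. The bond order of C8-C2 at the transition state, 0.29, and that of N4-C7, 0.29, are about the same. Among the bonds already present in the partners, the same structure has a bond order of 1.27 for C8-N6 at the transition state, a bond order of 2.55 for C2-C7 and a bond order of 2.27 for N4-N6. Between the partners, partner A has given up 0.08 e of charge at the transition state, and partner B has taken up 0.08 e of charge at the transition state. For the motion through the saddle point, of the stretching of the two forming bonds in the imaginary mode, C8-C2 makes up 59%, and of the stretching of the two forming bonds in the imaginary mode, N4-C7 makes up 41%. The structure has a synchronicity of 0.94 at the transition state. On the progress of the two new bonds, C8-C2 has made 29% of its change in bond order at the transition state, and N4-C7 has made 26% of its change in bond order. The two forming bonds have made 27% of their change in bond order on average. The blind forecast that the transition state would be early holds: the transition state is early.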